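Question: how high is the barrier, and what does the saddle point look like, for the rearrangement `C/[C:7](C[NH:9][CH:6]=O)=[CH:8]\O>>C[C@:7]1([C@@H:8](O)[CH:6]=O)C[NH:9]1`?

The forecaster reasoned that the formyl carbon would leave the amide nitrogen for the enol carbon in one event. It pictured the reacting atoms as held in a tight cycle.

What the drawn structures show is this. In the reactant `C/[C:7](=[CH:8]\O)C[NH:9][CH:6]=O`, N9 carries the formyl carbon C6 and is joined through a methylene group to C7. C7 bears a methyl group and is double-bonded to C8, and C8 carries the hydroxyl group. In the product `C[C@:7]1([C@@H:8](O)[CH:6]=O)C[NH:9]1`, N9, C7 and the methylene carbon make a three-membered ring, and C8 carries the hydroxyl group and the aldehyde. So C6-C8 forms, N9-C7 forms and N9-C6 breaks. The double bond C7-C8 drops to a single bond. The four reacting atoms N9, C6, C8 and C7 form a four-membered ring at the transition state.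

On the barrier, the forecaster argued that the amide bond to be broken should be strong and costly to give up. It reasoned that the polarity of the enol would be mismatched with the places where the nitrogen and the formyl carbon have to land. The forecaster thought that the small ring and the lost conjugation should put the product high above the reactant. The forecaster concluded that the barrier should be that of a very demanding rearrangement. The forecaster inferred that the transition state would be late, with both forming bonds expected to be advanced. It expected the carbon-carbon distance to be the longer of the two forming ones, since it thought that bond would be the more stretched partner in the cycle.

Now the geometry. The saddle point shows lengths of 1.76 Å for C6-C8 and 1.84 Å for N9-C7 and 1.59 Å for N9-C6 at the transition state. The forecaster's guess that C6-C8 would be the longer of the two forming bonds does not hold. Of the two bonds at nitrogen, N9-C6 at the transition state, 1.59 Å, is shorter than N9-C7, 1.84 Å.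

For the bonding a definition is needed: by bond order is meant the Wiberg bond order in the IAO basis, by charge the IAO charge, at B3LYP-D3(BJ)/def2-SVP on the data set's geometries. The calculation gives a bond order of 0.65 for C6-C8 at the transition state and a bond order of 0.48 for N9-C7. The breaking bond keeps a bond order of 0.76 for N9-C6, and the former double bond shows a bond order of 1.14 for C7-C8. On how far each has come: C6-C8 has made 69% of its change in bond order, and N9-C7 has made 49% of its change in bond order. For the breaking bond, N9-C6 has made 40% of its change in bond order. Set side by side, at the transition state, C6-C8 is further along than N9-C7, and at the transition state, C6-C8 is further along than N9-C6. As an overall figure, on average the three forming and breaking bonds stand at 52% of their change in bond order at the transition state. The charges the calculation gives are C6 with a charge of 0.25 e, N9 with a charge of -0.33 e and C7 with a charge of 0.17 e.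

Next the energies, with their convention: energies are given in electronic energy at B3LYP-D3/TZVP in the gas phase, unless something else is named, and a barrier is counted from the reactant as the data set optimised it on its own. The energies are the RGD1 data set's own, at B3LYP-D3/TZVP; the set assigned the saddle point to this reaction with a trained classifier and reports no path followed from it at a DFT level; bond orders and charges are ours, at B3LYP-D3(BJ)/def2-SVP on the data set's geometries. The calculation gives a barrier of 74.5 kcal/mol in electronic energy at B3LYP-D3/TZVP in the gas phase (above the reactant as the data set optimised it on its own). Between the two sides it gives a reaction energy of 28.7 kcal/mol in electronic energy at B3LYP-D3/TZVP in the gas phase (between the molecules of the two sides, each as the data set optimised it on its own). For the way back it gives a 45.8 kcal/mol reverse barrier in electronic energy at B3LYP-D3/TZVP in the gas phase (above the product as the data set optimised it on its own).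

The verdicts, item by item. On the height: the blind forecast of 60.0 kcal/mol for the barrier in electronic energy at B3LYP-D3/TZVP in the gas phase (above the reactant as the data set optimised it on its own) came out 14.5 kcal/mol too low. On the position of the saddle point: the blind forecast that the transition state would be late does not hold: this is a central transition state. On the carbon-carbon distance: the blind forecast of 2.05 Å for C6-C8 at the transition state came out 0.29 Å too long. On the nitrogen-carbon distance: the forecast of 1.90 Å for N9-C7 came out 0.06 Å too long, which counts as a hit.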